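Read the labels in `CC[S+:5]([CH2:4][CH3:2])[CH-:8]c1ccoc1>>[CH2:2]=[CH2:4].CC[S:5][CH2:8]c1ccoc1`: H2-C8 has to be made, and H2-C2 and C4-S5 have to be broken.

The step drawn here, read from left to right, is an alpha',beta elimination of a free sulfonium ylide over five centres, the ylide carbon taking the beta hydrogen, giving an alkene and a sulfide.

The reactant `CC[S+:5]([CH-:8]c1ccoc1)[CH2:4][CH3:2]` is a sulfonium ylide, with a formal positive charge on S5 and a formal negative charge on C8, and these two atoms are bonded to each other. S5 also carries two ethyl groups, and one of them is the reacting one: C4 is its methylene carbon, bonded to S5, and C2 is its methyl carbon, which holds H2 and two further hydrogens. C8 bears one hydrogen and a furan ring, attached through a ring carbon one atom removed from the ring oxygen. The products are ethene `[CH2:2]=[CH2:4]`, in which C2-C4 rises to a double bond, and the neutral sulfide `CC[S:5][CH2:8]c1ccoc1`, in which C8 bears the former H2 beside its own hydrogen and S5 bears two carbons and no formal charge.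

The two barriers are taken from the reactant at its lowest located minimum; one level serves throughout, B3LYP-D3(BJ)/def2-SVP in the gas phase, for geometries and harmonic frequencies too; in this class one molecule passes through the saddle point. No vibration is ever at rest; what all of them keep at absolute zero is the zero-point energy, and its change enters the barrier. This step's correction, -2.4 kcal/mol, is the barrier with zero-point energy, 12.5 kcal/mol, less the electronic barrier, 14.9 kcal/mol. The class is counted over 62 steps: their median correction is -2.2 kcal/mol, and four in five of them fall between -2.4 kcal/mol and -1.9 kcal/mol; the step told here lies at the lower end of that range. Take 2.2 kcal/mol off a further step's electronic barrier to estimate its barrier with zero-point energy; of the class's counted steps at least four in five lay within the margin, 0.3 kcal/mol. Here: 12.7 kcal/mol with the median correction, 12.5 kcal/mol by the calculation: 0.2 kcal/mol apart, inside the margin. This step's electronic barrier is better taken from ωB97M-V/def2-TZVP, which on the same geometries gives 24.7 kcal/mol.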